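Start at the reactant end and trust only what is drawn: `C[S:4]Cc1ccco1.C/C=C/[CH2:2][Br:6]>>C/C=C/[CH2:2][S@+:4](C)Cc1ccco1.[Br-:6]`. On the left stand two separate molecules, both neutral. In the first, S4 carries two groups, a methyl group and a methylene group that joins it to a furan ring. In the second, C2 is a methylene carbon with Br6 on one side and a carbon-carbon double bond on the other. On the right, S4 carries three carbon groups and a formal positive charge, and Br6 stands alone with a formal negative charge. The furan ring, the double bond and the methyl group appear on both sides. C2 is the one carbon that changes a partner: Br6 on the left, S4 on the right. The drawing therefore demands two bond changes: S4-C2 forms and C2-Br6 breaks.

The step drawn here, read from left to right, is a bimolecular alkylation of a sulfide by an alkyl halide to a sulfonium salt.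

A drawing carries no energies and no distances, so every claim from here on needs a calculation behind it. What follows is electronic energy at B3LYP-D3(BJ)/ma-def2-SVP (with p functions on hydrogen) in a conductor-like polarizable continuum model of acetonitrile wherever nothing else is named, with each barrier counted from the complex of the two partners; the geometries were optimised in that medium too. Bond orders are Wiberg bond orders in the IAO basis.

Look at S4, C2 and Br6. How far does S4 stand from C2, and how long is C2-Br6? 25% into the stretch of the path in which the bonds change, the electronic energy at B3LYP-D3(BJ)/ma-def2-SVP (with p functions on hydrogen) in a conductor-like polarizable continuum model of acetonitrile stands at 6.4 kcal/mol above the complex of the two partners; S4-C2 is 2.98 Å long (bond order 0.09), C2-Br6 is 2.41 Å long (0.58).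

The sceptic's next demand concerns the summit. Where does the transition state lie? The transition state lies at 47% of the stretch of the path in which the bonds change. And how high is that summit? The climb comes out as a barrier of 8.1 kcal/mol in electronic energy above the complex of the two partners at B3LYP-D3(BJ)/ma-def2-SVP (with p functions on hydrogen) in a conductor-like polarizable continuum model of acetonitrile. Beside it stands a barrier of 16.2 kcal/mol in electronic energy above the complex of the two partners at ωB97M-V/def2-TZVP//B3LYP-D3(BJ)/ma-def2-SVP (with p functions on hydrogen) in a conductor-like polarizable continuum model of acetonitrile.

How far have the bond changes come at that transition state? Judged by how far the bond changes have come at the transition state, 45% on average (under 40% early, over 60% late), the transition state is central; the per cent of the stretch says where it lies on the way, which is another measure. Which of S4-C2 and C2-Br6 has moved further there? At the transition state, C2-Br6 is further along than S4-C2. Do the two bonds change together, or one after the other? Along the path S4-C2 lags behind C2-Br6. At which points does each bond pass its midway mark? C2-Br6 is half changed at 36% of the stretch of the path in which the bonds change, and S4-C2 is half changed at 68% of that stretch. As for the shape, the path runs in two stages through a single transition state, with no minimum between them.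

Return to S4-C2 and C2-Br6 once more. Beyond the summit, how long is each, and what bond order does each carry? 75% into the stretch of the path in which the bonds change, the electronic energy at B3LYP-D3(BJ)/ma-def2-SVP (with p functions on hydrogen) in a conductor-like polarizable continuum model of acetonitrile stands at 5.4 kcal/mol above the complex of the two partners; S4-C2 is 2.35 Å long (bond order 0.54), C2-Br6 is 3.01 Å long (0.10).

At 75% of that stretch the path is not yet at its end: the energy there lies 14.4 kcal/mol above the minimum at the product end of the path. The calculation gives a reaction energy in electronic energy between the minima at the two ends of the path at B3LYP-D3(BJ)/ma-def2-SVP (with p functions on hydrogen) in a conductor-like polarizable continuum model of acetonitrile that comes to -9.0 kcal/mol.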